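`CCC[C:2]#[N+:9][CH2-:8].CCN(C)[C:7]#[N:3]`

Let's start at the board with what sits on the reacting atoms. One partner has a propyl chain on C2, and C2 is triple-bonded to N9, which bears the formal plus charge. N9 is joined to C8, a methylene end that bears the formal minus charge. In the other partner, C7 is triple-bonded to N3 and also carries a nitrogen with an ethyl group and a methyl group on it.

Here is the step as drawn: `CCC[C:2]#[N+:9][CH2-:8].CCN(C)[C:7]#[N:3]>>CCC[C:2]1=[N:9][CH2:8][N:3]=[C:7]1N(C)CC`. The step drawn here, read from left to right, is a 1,3-dipolar cycloaddition of a nitrile ylide to a cyano group.

Reading across the arrow, C2-C7 forms and C8-N3 forms. The propyl chain stays on C2, and the nitrogen with its ethyl and methyl groups stays on C7. In the product, C7-N3 is drawn as a double bond, and so is C2-N9. The drawn product holds a ring of five atoms.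

Now the open questions. How high is the saddle point between these two ends? From where do we count that height? What becomes of the number when the structures stay as they are and the level changes? And where does the step end up?

We fix our terms before any energy goes on the board: the setting, unless another is named: electronic energy, ωB97M-V/def2-TZVP//B3LYP-D3(BJ)/def2-SVP, the gas phase, with a barrier measured from the separated molecules. The climb to the saddle point comes out as a 7.1 kcal/mol barrier above the separated molecules, in electronic energy at ωB97M-V/def2-TZVP//B3LYP-D3(BJ)/def2-SVP in the gas phase.

Next, the starting point of the count. The two partners also form a complex, and that complex is a zero of its own. Taking that zero, the same saddle point carries a 12.7 kcal/mol barrier above the complex of the two partners, in electronic energy at ωB97M-V/def2-TZVP//B3LYP-D3(BJ)/def2-SVP in the gas phase.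

How far apart do the two zeros lie at the level of the geometries themselves? We begin there with a 5.2 kcal/mol barrier above the separated molecules, in electronic energy at B3LYP-D3(BJ)/def2-SVP in the gas phase. Counted from the complex of the two partners the barrier in electronic energy at B3LYP-D3(BJ)/def2-SVP in the gas phase is 7.9 kcal/mol higher than counted from the separated molecules. Keep basis-set superposition in mind: with a double-zeta basis, partners that sit close use each other's basis functions, so the complex and the saddle point both come out a few kcal/mol too low relative to the separated molecules.

Let's leave the zero where it is and turn to the level of theory. What does each level give for one and the same set of structures? Side by side, keeping the structures of the saddle point and of the minima on both sides as B3LYP-D3(BJ)/def2-SVP gave them, the barrier in electronic energy above the separated molecules in the gas phase is 5.2 kcal/mol at B3LYP-D3(BJ)/def2-SVP, 5.1 kcal/mol at M06-2X/6-31G(d), 4.3 kcal/mol at PBE0-D3(BJ)/def2-SVP, 5.7 kcal/mol at PBE0-D3(BJ)/def2-TZVP and 7.1 kcal/mol at ωB97M-V/def2-TZVP.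

We can now take the shifts one at a time. Going from B3LYP-D3(BJ)/def2-SVP to M06-2X/6-31G(d)//B3LYP-D3(BJ)/def2-SVP, in electronic energy in the gas phase, moves the barrier, counted from the separated molecules, by 0.1 kcal/mol: the two values count as about the same. Next on the board, going from B3LYP-D3(BJ)/def2-SVP to PBE0-D3(BJ)/def2-SVP//B3LYP-D3(BJ)/def2-SVP, in electronic energy in the gas phase, moves the barrier, counted from the separated molecules, by 0.9 kcal/mol: the two values count as about the same. And for the third comparison, going from B3LYP-D3(BJ)/def2-SVP to PBE0-D3(BJ)/def2-TZVP//B3LYP-D3(BJ)/def2-SVP, in electronic energy in the gas phase, moves the barrier, counted from the separated molecules, by 0.5 kcal/mol: the two values count as about the same.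

That leaves the far end of the path, where the ring stands closed. The calculation finds a reaction energy that comes to -61.0 kcal/mol between the minima at the two ends of the path, in electronic energy at B3LYP-D3(BJ)/def2-SVP in the gas phase. We also have a reaction energy that comes to -66.8 kcal/mol between the minima at the two ends of the path, in electronic energy at ωB97M-V/def2-TZVP//B3LYP-D3(BJ)/def2-SVP in the gas phase.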